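Let us start with what the forecaster has on the board: the two structures, the bonds that change, the level and the medium. It has no energy, no length and no charge from the calculation. We write the step out in full: `O=[N+]([O-])c1ccc([C:3]#[N+:2][CH2-:9])cc1.c1csc([C:5]#[CH:8])c1>>O=[N+]([O-])c1ccc([C:3]2=[N:2][CH2:9][CH:8]=[C:5]2c2cccs2)cc1`.

The step drawn here, read from left to right, is a 1,3-dipolar cycloaddition of a nitrile ylide to an alkyne.

Partner A is `[CH2-:9][N+:2]#[C:3]c1ccc([N+](=O)[O-])cc1`, which bears N2, C3 and C9, and partner B is `[CH:8]#[C:5]c1cccs1`, which bears C5 and C8. We read the drawing slowly. N2 carries the formal positive charge, C9 is a methylene end with the formal negative charge, and C3 bears the nitrophenyl ring. On the other molecule, C5 bears the thiophene ring and C8 is the terminal carbon. Two bonds form, C3-C5 and C9-C8, and the product has a new ring of five atoms. In that drawn product, C3-N2 and C5-C8 are double bonds.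

Now we follow the forecaster. The forecaster reasoned that C9 should be the nucleophilic end of the dipole. It reasoned that the para nitro group would pull electron density out of the aryl ring and make C3 the electrophilic end. The forecaster thought that C8 would carry the largest coefficient in the empty orbital of the alkyne. It expected C5 to be the better donor toward C3, but this is probably mistaken, as the thiophene ring should make the terminal C8 the better donor. The forecaster pictured the filled orbital of the dipole feeding that empty orbital at the C9-C8 contact. It concluded that C9-C8 should be appreciably shorter than C3-C5 at the transition state. The forecaster judged that a nitrile ylide would be a high-energy, strongly nucleophilic dipole. It reasoned that this reactivity should outweigh a somewhat reluctant alkyne and a nitro group that would mildly temper the donor strength. The forecaster expected an early transition state, since both forming bonds should be long there and ring formation should release much energy.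

Now we open the calculation. The optimised saddle point carries a single imaginary frequency of 393i cm-1, and the path runs in one stage. We begin with the contact at the nitrile carbon, where the structure has a C3-C5 distance of 2.79 Å at the transition state. The forecast of 2.65 Å for C3-C5 is 0.14 Å shorter than the calculated value and counts as a hit. At the methylene end we find a C9-C8 distance of 2.28 Å. The forecast of 2.25 Å for C9-C8 is 0.03 Å shorter than the calculated value and counts as a hit. For scale, we write beside these a C3-C5 distance of 1.50 Å at the product end of the path and a C9-C8 distance of 1.50 Å.

How far have the bonds come at the saddle point? The bond orders are of Wiberg's kind, in the IAO basis and the charges are IAO charges, at B3LYP-D3(BJ)/def2-SVP. On the board we now have C3-C5 with a bond order of 0.09 at the transition state and C9-C8 with a bond order of 0.28. The bonds of the two partners stand at C3-N2 with a bond order of 2.19, C9-N2 with a bond order of 1.34 and C5-C8 with a bond order of 2.53. C3-C5 has made 8% of its change in bond order, and C9-C8 has made 27% of its change in bond order. The two forming bonds have made 18% of their change in bond order on average. The blind forecast that the transition state would be early holds: the saddle point is early. At the transition state, C9-C8 is further along than C3-C5. Looking at the motion across the saddle, C3-C5 makes up 15% of the stretching of the two forming bonds in the imaginary mode, and C9-C8 makes up 85% of the stretching of the two forming bonds in the imaginary mode. Next comes the flow of charge between the molecules. Partner A has given up 0.12 e of charge at the transition state, and partner B has taken up 0.12 e of charge at the transition state.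

How high is the climb? What follows is electronic energy at ωB97M-V/def2-TZVP on geometries from B3LYP-D3(BJ)/def2-SVP in the gas phase, with each barrier counted from the complex of the two partners, wherever nothing else is named. We begin with what the two molecules pay to reach their saddle-point shapes. The electronic distortion energy of partner A at B3LYP-D3(BJ)/def2-SVP in the gas phase, 11.5 kcal/mol, is larger than that of partner B, 5.2 kcal/mol. Against this stands an electronic interaction energy of -15.2 kcal/mol between the two distorted partners at the transition state at B3LYP-D3(BJ)/def2-SVP in the gas phase. Across the whole step the calculation has a reaction energy of -89.9 kcal/mol between the minima at the two ends of the path, in electronic energy at ωB97M-V/def2-TZVP//B3LYP-D3(BJ)/def2-SVP in the gas phase. We finish with the barrier itself. With the saddle point and the minima on both sides kept as optimised at B3LYP-D3(BJ)/def2-SVP, the barrier in electronic energy above the complex of the two partners in the gas phase comes to 12.7 kcal/mol at B3LYP-D3(BJ)/def2-SVP, 12.2 kcal/mol at B3LYP-D3(BJ)/def2-TZVP, 10.7 kcal/mol at PBE0-D3(BJ)/def2-TZVP, 16.3 kcal/mol at ωB97X-D/def2-SVP and 16.1 kcal/mol at ωB97M-V/def2-TZVP. The blind forecast of 11.0 kcal/mol for the barrier in electronic energy above the complex of the two partners at ωB97M-V/def2-TZVP//B3LYP-D3(BJ)/def2-SVP in the gas phase lies 5.1 kcal/mol under the calculated value.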